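`C1CC1/[CH:3]=[S+:8]/[O-:6].CC(=O)[C:2]#[CH:7]`

Five atoms make up the ring in which the bonds change: C3, S8 and O6 from one molecule, C2 and C7 from the other. The three-atom component is `C1CC1/[CH:3]=[S+:8]/[O-:6]`, a chain of carbon, sulfur and oxygen in which C3 is doubly bonded to S8 and S8 is singly bonded to O6. As drawn, S8 bears a formal positive charge and O6 a formal negative one. C3 carries one hydrogen and a cyclopropyl group, and the drawing places the cyclopropyl group trans to O6 across the carbon-sulfur double bond. The two-carbon component is `CC(=O)[C:2]#[CH:7]`, a terminal alkyne. Its C2 carries an acetyl group, attached through the carbonyl carbon, and its C7 carries one hydrogen.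

Two bonds form in this step. C3-C2 forms between the carbon end of the chain and the acetyl-bearing carbon of the alkyne, and O6-C7 forms between the oxygen end of the chain and the terminal carbon of the alkyne. C3-S8 drops to a single bond, and C2-C7 goes from the triple bond of the alkyne to the double bond of the product.

The product is `CC(=O)[C:2]1=[CH:7][O:6][S:8][C@@H:3]1C1CC1`, a five-membered ring that reads C2, C7, O6, S8, C3 going round, with sulfur and oxygen adjacent. Neither atom bears a formal charge in the drawn product. The acetyl group stays on C2, which is now a ring alkene carbon bonded to C3. The hydrogen stays on C7, which lies between C2 and O6. The cyclopropyl group and the hydrogen stay on C3, which lies between S8 and C2 and is now a stereocentre, drawn as a single configuration. The acetyl group and the cyclopropyl group both stand outside the five-membered ring, on neighbouring ring carbons.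

49 reactions that we have computed ourselves make up a card of this reaction's class: each, as drawn, a 1,3-dipolar cycloaddition of a sulfine (a thiocarbonyl oxide) to an alkyne, each with a path that joins its two ends; all of them are computed here along the path that bonds the substituted carbon of the alkyne to the carbon end of the dipole, and vary in the group trans to the oxygen on the thiocarbonyl S-oxide's hydrogen-bearing carbon and in the group on the triple bond. At ωB97M-V/def2-TZVP//B3LYP-D3(BJ)/def2-SVP in the gas phase, all energies are electronic; a barrier counts from the separated molecules. Eight of ten barriers of the card lie between 14.8 kcal/mol and 23.4 kcal/mol; the median is 16.8 kcal/mol. With each member left out in turn, the median of the others misses its barrier by 2.6 kcal/mol on the mean and comes within two kcal/mol for 53% of them. Left out in its turn, this reaction is given 16.9 kcal/mol. Calculated, the barrier is 16.2 kcal/mol. That lies inside the span of the card's middle eight tenths. The estimate came out 0.7 kcal/mol too high, a miss smaller than the card's mean error of 2.6 kcal/mol. At the saddle point, C3-C2: between 2.29 Å and 2.43 Å in eight of ten of the card's reactions, 2.35 Å by the card's estimate, 2.42 Å in the calculation; O6-C7: between 1.92 Å and 2.09 Å in eight of ten of the card's reactions, 2.02 Å by the card's estimate, 1.92 Å in the calculation. The saddle point is early, judged by how far the bond changes have come.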